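When boron and chlorine have to land on the two ends of one carbon-carbon triple bond, how much of each move has happened by the time the transition state is reached? The step as drawn is `CC(C)(c1cccc(Cl)c1)[C:3]#[CH:6].Cl[B:4](Cl)[Cl:7]>>CC(C)(c1cccc(Cl)c1)/[C:3](=[CH:6]/[B:4](Cl)Cl)[Cl:7]`. As drawn, from left to right, this step is a haloboration of an alkyne, boron and the halogen adding to one side over four centres. Partner A is `[CH:6]#[C:3]C(C)(C)c1cccc(Cl)c1`, which bears C3 and C6, and partner B is `Cl[B:4](Cl)[Cl:7]`, which bears B4 and Cl7.

Start with the structures. C6 is the end of the alkyne and carries one hydrogen. C3 is the inner alkyne carbon, joined to a carbon that bears two methyl groups and a benzene ring with a chlorine in the meta position. B4 carries three chlorines, all alike in the drawing, and one of them is labelled Cl7. In the product, C6 carries the boron with its two remaining chlorines, and C3 carries Cl7. Two bonds form, C6-B4 and C3-Cl7, and one breaks, B4-Cl7. The triple bond between C3 and C6 is drawn as a double bond on the product side.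

What has to be known? How long are the three bonds at the saddle point, and how far has each come? Does boron reach carbon while the chlorine still sits on boron? The optimised structure has C6-B4 at 1.66 Å and C3-Cl7 at 2.52 Å and B4-Cl7 at 1.94 Å at the transition state. For scale, the far end of the path has a C6-B4 distance of 1.54 Å at the product end of the path and a C3-Cl7 distance of 1.75 Å, and the starting end has a B4-Cl7 distance of 1.75 Å at the reactant end of the path.

Distances alone leave the progress of each bond open. By bond order is meant the Wiberg bond order in the IAO basis, by charge the IAO charge. C6-B4 has covered 68% of the way to its product bond order at the transition state, and C3-Cl7 has covered 20% of the way to its product bond order. B4-Cl7 has covered 35% of the way to its product bond order. C6-B4 is further along than C3-Cl7 at the transition state, and at the transition state, C6-B4 is further along than B4-Cl7. And the link between C3 and C6? It shows a C6-C3 bond order of 2.11 at the transition state. The three forming and breaking bonds have made 41% of their change in bond order on average, and this is a central transition state. What moves along the reaction coordinate itself? The saddle point has a single imaginary frequency of 194i cm-1, and of the stretching of the three forming and breaking bonds in the imaginary mode, C3-Cl7 makes up 83%.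

Which way does charge run? Here the level is B3LYP-D3(BJ)/def2-SVP in the gas phase, energies are told in enthalpy and a barrier is measured from the separated molecules, save where something else is named. The orbitals come in here: the gap from the HOMO of partner B to the LUMO of partner A, 8.0 eV, is larger than the gap from the HOMO of partner A to the LUMO of partner B, 5.2 eV. The charges at the saddle point give the direction: partner A has given up 0.39 e of charge at the transition state, and partner B has taken up 0.39 e of charge at the transition state. On the alkyne, C3 carries -0.03 e on C3 at the reactant end of the path and 0.22 e on C3 at the transition state.

Now the height of the step. The climb comes out as a 6.0 kcal/mol barrier above the separated molecules, in enthalpy at B3LYP-D3(BJ)/def2-SVP in the gas phase. What does bending each partner cost, and what pays for it? The 19.8 kcal/mol of electronic energy to distort partner A, the 30.3 kcal/mol of electronic energy to distort partner B and the electronic interaction energy of -44.3 kcal/mol between them add up to the barrier of 5.8 kcal/mol in electronic energy above the separated molecules at B3LYP-D3(BJ)/def2-SVP in the gas phase. Where does the step end? The calculation arrives at a -21.3 kcal/mol reaction energy between the separate, relaxed molecules of the two sides, in enthalpy at B3LYP-D3(BJ)/def2-SVP in the gas phase.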